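In `CC(Oc1ccc(cc1)Oc1ncc(C#C[C@@H](C[OH:1])NC(C)=O)s1)C.N1(c2cc[n+:6](cc2)[C:4](C(C)C)=O)CCCC1.O=C(C(C)C)[O-:9]>>c1c(Oc2ncc(C#C[C@@H](C[O:1][C:4](=O)C(C)C)NC(=O)C)s2)ccc(c1)OC(C)C.CC(C)C([OH:9])=O.c1c[n:6]ccc1N1CCCC1`, O1-C4 and H1-O9 have to form, and C4-N6 and O1-H1 have to break. The drawing shows an acyl transfer from an acyl pyridinium ion to an alcohol, with a carboxylate taking the proton. What can be read off the structures? O1 is the hydroxyl oxygen of the substrate, and H1 is bonded to it. O1 stands on a methylene group, next to the stereocentre that bears the acetylated nitrogen and the alkyne. C4 is the carbonyl carbon of the isobutyryl group. Its neighbour N6 is the ring nitrogen of the pyridinium and carries the formal positive charge, and the pyrrolidine nitrogen is attached at the ring position para to N6. O9 is an oxygen of the isobutyrate and carries the formal negative charge.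

The drawing leaves the transition state open, and each open point needs its own number. How long is O1-C4 there? How long is C4-N6? Where does H1 stand relative to O1 and O9? A length needs a reference, and both sides of the step can supply one. The reactant has C4-N6 at 1.46 Å in the path's first minimum and O1-H1 measuring 1.00 Å at the path's reactant end. The product has an O1-C4 distance of 1.34 Å at the path's product end and H1-O9 measuring 0.99 Å at the end of the path. Between these two pictures, the saddle point shows lengths of 1.84 Å for O1-C4 and 1.07 Å for H1-O9 and 1.55 Å for C4-N6 and 1.41 Å for O1-H1 at the saddle point.

What do lengths leave open? They leave open how much bond each contact carries. Throughout, GFN2-xTB supplied the bond orders, of Wiberg's kind. For the new bonds, the optimised structure has a bond order of 0.44 for O1-C4 in the transition state and a bond order of 0.62 for H1-O9. For the old bonds, the same structure has a bond order of 0.78 for C4-N6 and a bond order of 0.21 for O1-H1.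

Two questions remain: how large is the barrier, and where does the step finish? For the energies, the zero is the reactant-side minimum, with gas-phase electronic energy; at the start of the path the molecules lie together as a single complex. The structures and energies were taken from OrbMol v2 (a neural network potential). The potential approximates ωB97M-V/def2-TZVPD. Electronic energies were corrected by a small network trained on related steps at the potential's target DFT level. The computation gives a barrier that comes to 15.6 kcal/mol. Next comes a -7.9 kcal/mol reaction energy, between the two end minima, the products lying together as one complex. The barrier counts from a single conformer and arrangement of the partners, and a lower one may exist. Electronic energies hold no zero-point energy, while a hydrogen moves in this step. A hydrogen bond that is not drawn joins the former H1 to a carbonyl oxygen (one bond from C4) at the end. Not drawn is a hydrogen bond at all three points, from a hydrogen on nitrogen that stays on its atom to an oxygen (two bonds from O9). At the end of this path the pyridine has left the carbon; a shallow tetrahedral adduct on the way is not ruled out at the reference level.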